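`C/[N+:9]([CH2-:3])=[CH:5]/C.C[Se][CH:4]=[CH2:1]>>C[Se][C@@H:4]1[C@H:5](C)[N:9](C)[CH2:3][CH2:1]1`

`C/[N+:9]([CH2-:3])=[CH:5]/[C:7](C)=O.C[Se][CH:4]=[CH2:1]>>C[Se][C@H:4]1[C@@H:5]([C:7](C)=O)[N:9](C)[CH2:3][CH2:1]1`

One class holds both reactions shown: taken from left to right as drawn, either one is a 1,3-dipolar cycloaddition of an azomethine ylide to an alkene.

The alkene is the same in the methyl member and the acetyl member: C4 bears the methylseleno group, and C1 is a terminal methylene carbon joined to C4 by a double bond. The left-hand side of each reaction holds this alkene and an azomethine ylide. In the ylide, N9 carries a methyl group and a formal positive charge, C3 is a methylene carbon bonded to N9 with a formal negative charge, and C5 is double-bonded to N9. The right-hand side of each reaction holds one molecule, a saturated ring of five atoms: N9, C3, C1, C4 and C5. Two bonds are new there, C5-C4 and C3-C1. The double bond C4-C1 drops to a single bond, and the double bond C5-N9 drops to a single bond; the formal charges on N9 and C3 are gone. One group is changed from one member to the other. On both sides of the reaction it sits on C5, an atom whose bonds change: a methyl group in the methyl member, and in the acetyl member an acetyl group attached through its carbonyl carbon C7.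

One definition serves both members: right-hand side less left-hand side, taken between the separate, relaxed molecules of the two sides; lower means more negative or less positive, and a lower member is named only where the two differ by more than 1.0 kcal/mol; the reaction energies compared are electronic ones, for the gas phase; reactants and products keep the structures optimised at B3LYP-D3(BJ)/def2-SVP, at whichever level their energy is computed. The methyl member's reaction energy at M06-2X/def2-TZVP amounts to -66.1 kcal/mol, the acetyl member's to -51.9 kcal/mol, so that the methyl member lies 14.2 kcal/mol lower. The methyl member has a reaction energy of -70.5 kcal/mol at ωB97M-V/def2-TZVP, the acetyl member one of -56.4 kcal/mol; the two differ by 14.1 kcal/mol, with the methyl member the lower. Run the acetyl member's reaction forwards and the methyl member's backwards, on paper: the energy of that exchange is the acetyl member's reaction energy less the methyl member's. From M06-2X/def2-TZVP to ωB97M-V/def2-TZVP, -4.4 kcal/mol is the shift of the methyl member's reaction energy and -4.5 kcal/mol that of the acetyl member's; the difference reads +14.2 kcal/mol at M06-2X/def2-TZVP and +14.1 kcal/mol at ωB97M-V/def2-TZVP and so changes by 0.1 kcal/mol. Within the class (603 counted pairs from 487 reactions), 0.3 kcal/mol is the median size of a difference's change, 4.4 kcal/mol that of a reaction energy's shift; in eight pairs out of ten the change is 0.7 kcal/mol or less; for the 473 pairs that can be ranked at M06-2X/def2-TZVP, the ranking at ωB97M-V/def2-TZVP is the same in 445, reversed in none and too close to call in 28; this pair is one of the pairs counted for the class. For a pair of the class that was not counted, take the difference at ωB97M-V/def2-TZVP to be its value at M06-2X/def2-TZVP: within 0.7 kcal/mol of that value eight times out of ten; of the 473 ranked pairs the ranking survives in 445; single reaction energies are shifted at least twice as much, 4.4 kcal/mol against 0.3 kcal/mol in the median; the 0.7 kcal/mol reflects how the differences scatter, not how accurate either level is. This pair: a change of 0.1 kcal/mol in the difference, within the 0.7 kcal/mol that covers eight pairs in ten; the ranking is the same both times: the methyl member lies lower at M06-2X/def2-TZVP and at ωB97M-V/def2-TZVP.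

How often such an estimate holds was counted on some computed cases of the class; for further cases it may hold less often.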